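A: The step as drawn: `O=C(C=C(C)C)C[C@@]([C@H]1O[C@](CC1)(/C=C/C[C@@](O)(C)[CH:3]=[CH2:2])C)(C)O.C1([C:8]#[N+:6][O-:1])CCCCC1>>C[C@](CC(C=C(C)C)=O)(O)[C@@H]1CC[C@](/C=C/C[C@@](O)(C)[C@H:3]2[O:1][N:6]=[C:8](C3CCCCC3)[CH2:2]2)(O1)C`. C2-C8 and C3-O1 have to form, joining the alkene carbons C2 and C3 to the carbon and oxygen ends of the cyclohexyl nitrile oxide.

B: And the bonds present in the reactants?

A: C2-C3 becomes single. C8-N6 drops from triple to double as drawn, and N6-O1 is drawn single on both sides.

B: What sits on the reacting atoms?

A: C2 is a terminal methylene. C3 carries one hydrogen and a carbon bearing a methyl group and a hydroxyl group. C8 carries the cyclohexyl ring. The substrate has two further carbon-carbon double bonds, and the drawn step leaves them untouched.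

B: What kind of step is this?

A: The reaction is a cycloaddition of a nitrile oxide to a terminal alkene.

B: How long are the two forming bonds at the saddle point?

A: The optimised structure has C2-C8 of length 2.16 Å and C3-O1 at 2.32 Å at the saddle point. For the bonding, charges and Wiberg bond orders are from GFN2-xTB.

B: What are the orders of C2-C8 and C3-O1?

A: The same structure shows a C2-C8 bond order of 0.27 at the saddle point and a C3-O1 bond order of 0.18.

B: And C2-C3, C8-N6 and N6-O1?

A: There the computation shows a C2-C3 bond order of 1.69, a C8-N6 bond order of 2.12 and an N6-O1 bond order of 1.33.

B: Which partner gives electrons?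

A: The substrate has given up electron density at the saddle point, and the cyclohexyl nitrile oxide has taken up electron density at the saddle point.

B: How long are the new bonds once the ring has closed?

A: The computation yields a C2-C8 distance of 1.50 Å in the path's last minimum and C3-O1 at 1.45 Å at the path's end.

B: How high does the barrier lie?

A: Values are gas-phase electronic energy, measured from the isolated molecules. The origin of both energies and geometries is OrbMol v2, which is a neural network potential. The potential imitates ωB97M-V/def2-TZVPD. Geometries and energies both carry a correction from a small network trained on similar steps at the potential's target DFT level. The calculation finds for this step a 3.5 kcal/mol barrier. One starting conformer underlies the barrier.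

B: And how do the two sides compare?

A: The step comes with a -58.3 kcal/mol reaction energy between the separate, relaxed molecules of both sides. A hydrogen bond that is not drawn joins a hydroxyl hydrogen to O1 at all three points.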